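The bonds to be made and broken in `COc1ccc([C@H:8]2[N:5]=[C:7](OC)[CH2:4]2)cc1>>COc1ccc(/[CH:8]=[N:5]\[C:7](OC)=[CH2:4])cc1` are these: C4-C8 breaks, N5-C8 rises to a double bond, C4-C7 rises to a double bond, and C7-N5 drops to a single bond. The reactant is a four-membered ring of one nitrogen and three carbons, and it contains one carbon-nitrogen double bond. C7, the doubly bound carbon of that ring, carries a methoxy group through its oxygen and has C4 as its other ring neighbour. C4 is a methylene carbon with two hydrogens. C8, a stereocentre, bears one hydrogen and a para-methoxyphenyl group, and N5 carries no group of its own. In the product the four-membered ring is gone and an open chain takes its place. C4 now ends that chain as a methylene group, C8 is no longer a stereocentre, and the new double bond at N5 has the aryl group and C7 drawn on the same side of it. Of this reaction's class 46 reactions are computed by us and summarised on a card (the numbers of one class's reactions, counted together); each is, as drawn, a four-electron ring opening of a 1-azetine; without exception they start from a 1-azetine with a methoxy or phenyl group at position 2 and a group at position 4, or a 4-methyl-1-azetine with a second group at position 4; where a reaction has more than one path, the card counts the one that forms the new carbon-nitrogen double bond in the (Z) form. The level is ωB97M-V/def2-TZVP//B3LYP-D3(BJ)/def2-SVP in the gas phase, the energies are electronic, and a barrier counts from the minimum at the reactant end of the path. The card's barriers: median 37.6 kcal/mol; eight in ten from 35.7 kcal/mol to 41.6 kcal/mol. As an estimate for a member left out, the median of the others has a mean absolute error of 1.8 kcal/mol; for 65% of the members it lies within two kcal/mol. The card's estimate for this reaction, made without it, comes to 37.6 kcal/mol. For this reaction the calculation gives a barrier of 41.9 kcal/mol. Held against the range that eight in ten of the card's barriers fill, this barrier lies over its upper end. Estimate and calculation lie 4.3 kcal/mol apart, the estimate too low; on the mean the card errs by 1.8 kcal/mol, so this miss is the larger. At the saddle point, C4-C8: between 2.15 Å and 2.19 Å in eight of ten of the card's reactions, 2.17 Å by the card's estimate, 2.23 Å in the calculation.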